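`[Pd:1](<-[P:5](C(C)C)(C(C)C)C(C)C)([Br:4])[CH2:3][CH2:6]c1n(c2ncnc(N)c2c1C(N)=O)[C@@H]1[C@@H](O)[C@H](O)[C@H](CO)O1`

Our organic partner is a nucleoside, and we start at the end of its ethyl chain, where carbon C3 sits on palladium Pd1. The chain hangs from a carbon of the pyrrole ring of a pyrrolopyrimidine. On one side of that carbon lies the ring nitrogen that carries the xylose, and on the other lies the ring carbon that carries a carboxamide. The amino group stands on the pyrimidine ring, and the sugar keeps its hydroxyl groups and its hydroxymethyl arm.

We put the step on the board: `[Pd:1](<-[P:5](C(C)C)(C(C)C)C(C)C)([Br:4])[CH2:3][CH2:6]c1n(c2ncnc(N)c2c1C(N)=O)[C@@H]1[C@@H](O)[C@H](O)[C@H](CO)O1>>[PdH:1]<-1([Br:4])(<-[CH2:3]=[CH:6]1c1n(c2ncnc(N)c2c1C(N)=O)[C@@H]1[C@H]([C@@H]([C@H](CO)O1)O)O)<-[P:5](C(C)C)(C(C)C)C(C)C`.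

The step is the loss of a beta hydrogen from a palladium alkyl to the metal. An arrow marks a ligand atom that lends electrons to the metal, and neighbouring carbons with arrows are held side-on as one unit. The neural network potential OrbMol v2 produced the structures and energies.

We now ask what moves. By the drawing, Pd1-H6 forms, and C6-H6 breaks; C6 joins Pd1 as part of the bound alkene. The xylose, the amino group and the carboxamide stay as drawn, and all the action happens at the chain end.

The drawing leaves us some questions. Which ligands share Pd1 with the chain? The ligands on Pd1 at the start include triisopropylphosphine and bromide. Is the C6-H6 bond already in touch with the metal before the step begins? The drawing omits it, but at the start H6 and C6 are already held by Pd1, an agostic contact. How do the groups lie around Pd1 at each end? At the start C3 stands across Pd1 from P5, at the end the former H6 from Br4, and no rearranged form was examined.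

Next we walk the geometry through its three points. At the top, does H6 belong to the chain or to the metal? At the outset C6-H6 is 1.22 Å, at the top 1.63 Å, and Pd1-H6 goes from 1.56 Å at the top to 1.53 Å at the finish. How does the metal hold the chain meanwhile? At the outset Pd1-C6 is 2.29 Å, at the top 2.24 Å, and Pd1-C3 runs from 2.03 Å through 2.15 Å at the top to 2.35 Å. What happens inside the chain? C3-C6 runs from 1.48 Å at the outset to 1.41 Å at the top and to 1.36 Å at the finish. Do the other ligands take part? Pd1-P5 is 2.37 Å at the outset, 2.31 Å at the top and 2.26 Å at the finish, and Pd1-Br4 reads 2.49 Å at the top, against 2.44 Å at the outset and 2.55 Å at the finish.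

We turn from lengths to energies. OrbMol v2 approximates ωB97M-V/def2-TZVPD, and a small network trained at that level on like steps corrected the electronic energies. How tall is the climb, and on which side does the step come down? Barriers count from the first minimum, in gas-phase electronic energy. We find a 1.6 kcal/mol barrier between the outset and the top. A single starting conformer stands behind the barrier. The end lies 4.0 kcal/mol below the start. In one direction, forward or back, the barrier lies near the method's error. We add the last line of bookkeeping in the margin of the board. Zero-point energy is missing from the electronic energies, and a hydrogen moves in this step.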